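Let us start with what the forecaster could see, and what it could see nothing of. It saw the drawn structures, the list of bonds that change, and the question. No energy and no geometry from the calculation was in front of it. The reactant on our board is `C=[C:8]1[O:1][CH2:3][C@@H:2]1C`. Its ring has four atoms: C8, O1, C3 and C2. C8 carries a methylene group outside the ring, and C2 carries a methyl group. Two ring bonds go: C2-C3 breaks, and C8-O1 breaks. C2-C8 rises to a double bond, and C3-O1 rises to a double bond as well. What leaves the board is `C=C=CC` on one side and `C=O` on the other.

Now the reasoning that was built on this. The forecaster reasoned that stretching C2-C3 would put positive character on C3 next to the oxygen lone pairs. It reasoned that the matching negative or radical character on C2 would be steadied by the double bond on C8. It thought that opening C8-O1 would leave vinylic character on C8, which it judged to be poorly stabilised. The forecaster therefore expected C2-C3 to be stretched a long way at the saddle point, and it expected C8-O1 to be stretched by a smaller amount. On the energy, the forecaster argued that the exocyclic alkene should weaken the ring and should steady the developing allylic character. It thought that the methyl group on C2 would help a little further. The barrier was expected to sit below that of a plain saturated ring of this kind. The forecaster assumed that the energy of the ring and the cost of trading two sigma bonds for two pi bonds would roughly balance. A transition state of central position was what it expected from that balance.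

We turn to the optimised structures and take the bonds one at a time. For the carbon-carbon bond of the ring we have C2-C3 measuring 1.55 Å at the reactant end of the path, and then C2-C3 measuring 2.04 Å at the transition state. The forecast of 2.20 Å for C2-C3 came out 0.16 Å too long. The carbon-oxygen bond at C8 comes next on the board, with C8-O1 measuring 1.38 Å at the reactant end of the path and C8-O1 measuring 2.02 Å at the transition state. For this second distance, the forecast of 1.90 Å for C8-O1 came out 0.12 Å too short, which counts as a hit. Even so, the guess that C2-C3 would be stretched more than C8-O1 does not hold: C8-O1 has lengthened by the larger amount.

Lengths alone do not tell us how much bonding remains, so we need a convention: the charges are IAO charges and the bond orders are of Wiberg's kind, in the IAO basis, at B3LYP-D3(BJ)/def2-SVP. At the saddle point the reacting atoms form a ring of four atoms, and along the path the bonds change in one stage. Within that ring, the bond order of C8-O1 at the transition state, 0.32, is smaller than that of C2-C3, 0.40. The two bonds that stay show a bond order of 1.34 for C2-C8 at the transition state and a bond order of 1.39 for C3-O1. How far along is the whole change? In the computed bond orders, the two breaking bonds have made 65% of their change in bond order on average. As to where the saddle point lies on the path, the blind forecast that the transition state would be central does not hold: the transition state is late.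

What remains is the height of the climb, and for that we fix our bookkeeping: barriers are counted from the minimum at the reactant end of the path; unless something else is named they are given in electronic energy, in the gas phase, at M06-2X/def2-TZVP//B3LYP-D3(BJ)/def2-SVP. Between the two ends of the path the calculation finds a reaction energy in electronic energy between the minima at the two ends of the path at M06-2X/def2-TZVP//B3LYP-D3(BJ)/def2-SVP in the gas phase that comes to 24.9 kcal/mol. At this level the reaction lies further uphill than the rough balance that the forecaster assumed. The geometry level on its own yields a barrier of 79.1 kcal/mol in electronic energy above the minimum at the reactant end of the path at B3LYP-D3(BJ)/def2-SVP in the gas phase. A second functional on the same geometries has a barrier of 81.7 kcal/mol in electronic energy above the minimum at the reactant end of the path at ωB97M-V/def2-TZVP//B3LYP-D3(BJ)/def2-SVP in the gas phase. Our reference functional puts on the board a barrier of 82.7 kcal/mol in electronic energy above the minimum at the reactant end of the path at M06-2X/def2-TZVP//B3LYP-D3(BJ)/def2-SVP in the gas phase. The blind forecast of 36.0 kcal/mol for the barrier in electronic energy above the minimum at the reactant end of the path at M06-2X/def2-TZVP//B3LYP-D3(BJ)/def2-SVP in the gas phase came out 46.7 kcal/mol too low.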